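Notes to self on `C[C@H]1C[C@H]2[O:5][CH2:2][C@@H:1]12>>C[C@H]1C[C@@H]([O+:5]=[CH-:2])[CH2:1]1`. Start with what is drawn. The reactant `C[C@H]1C[C@H]2[O:5][CH2:2][C@@H:1]12` has two four-membered rings sharing one bond: an oxetane and a cyclobutane. C2 is the methylene carbon of the oxetane; it sits between the ring oxygen O5 and the ring-fusion carbon C1, and it carries H2. C1 belongs to both rings and has the methyl-bearing carbon as a neighbour. O5 is attached to the other ring-fusion carbon. In the product `[CH-:2]=[O+:5][C@H]1[CH2:1][C@@H](C)C1` only the cyclobutane is left. C2 hangs outside the ring on O5, with one hydrogen and a formal negative charge, and O5 carries a formal positive charge.

Bond bookkeeping: C2-C1 breaks, C2-H2 breaks, C1-H2 forms. In the drawing O5-C2 rises to a double bond. C1, C2 and H2 make up a three-membered ring at the transition state, and O5-C2 lies outside it.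

What one would expect from the structures alone. The forecaster pictured the step as the reverse of a carbene inserting into a ring carbon-hydrogen bond. It reasoned that such insertions cost next to nothing in the forward sense, so the reverse should have to pay for making a divalent carbon. The forecaster thought that opening the oxetane and donation from the oxygen lone pair would give part of that cost back. The forecaster expected the saddle point to be late, since in its view the carbene would have to be close to complete ahead of the hydrogen finishing its shift. On the sequence, the forecaster argued that C2-C1 would stretch and come apart ahead of C2-H2, with H2 expected to slide over to C1 only afterwards. The forecaster therefore pictured two stages through a single saddle point: carbon-carbon cleavage and then hydrogen migration.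

Now along the path. Conventions, so I do not trip over them later: the level is B3LYP-D3(BJ)/def2-SVP in the gas phase and the energies are given in electronic energy, unless something else is named; a barrier is counted from the minimum at the reactant end of the path. Also, the charges are IAO charges and the bond orders are of Wiberg's kind, in the IAO basis.

The place to look on the way up is the triangle C1, C2, H2: at 23% of the stretch of the path in which the bonds change the electronic energy at B3LYP-D3(BJ)/def2-SVP in the gas phase is 76.8 kcal/mol above the minimum at the reactant end of the path, with C1-H2 at 1.64 Å (bond order 0.12), C2-H2 at 1.13 Å (0.81), C2-C1 at 2.10 Å (0.79).

Where is the top? The transition state comes at 43% of the stretch of the path in which the bonds change. On that placement, the blind forecast that the transition state would be late does not hold: judged by how far the bond changes have come, the transition state is central.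

The height of the top is a barrier in electronic energy above the minimum at the reactant end of the path at B3LYP-D3(BJ)/def2-SVP in the gas phase that comes to 85.4 kcal/mol. A single-point check on the same geometry returns a barrier in electronic energy above the minimum at the reactant end of the path at ωB97M-V/def2-TZVP//B3LYP-D3(BJ)/def2-SVP in the gas phase that comes to 86.5 kcal/mol. The blind forecast of 55.0 kcal/mol for the barrier in electronic energy above the minimum at the reactant end of the path at B3LYP-D3(BJ)/def2-SVP in the gas phase lies 30.4 kcal/mol under the calculated value.

Next question: how do the three bonds of the triangle share out the path? C2-C1 reaches half of its change at 44% of the stretch of the path in which the bonds change. C2-H2 reaches half of its change at 44% of that stretch, and C1-H2 reaches half of its change at 45% of that stretch. Regarding the sequence of the two breaking bonds, the blind forecast that C2-C1 would change before C2-H2 along the path stays open: the calculation does not settle it. As to the number of stages, the forecast that the path would run in two stages does not hold: along the path the bonds change in one stage.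

Finally the product end, where the thing to check is what remains between C2 and its two former partners: at 97% of the stretch of the path in which the bonds change the electronic energy at B3LYP-D3(BJ)/def2-SVP in the gas phase is 69.4 kcal/mol above the minimum at the reactant end of the path, with C1-H2 at 1.11 Å (bond order 0.89), C2-H2 at 1.87 Å (0.06), C2-C1 at 2.44 Å (0.08).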